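`C=C/[CH:1]=[N+:5](/C)[O-:8].C[C:9](C)=[CH:4][N+](=O)[O-]`

Look first at what is drawn, and you will see a vinyl group on C1 of the nitrone `C=C/[CH:1]=[N+:5](/C)[O-:8]`. Its partner, `C[C:9](C)=[CH:4][N+](=O)[O-]`, carries two methyl groups on C9 and a nitro group on C4. Now swap the vinyl group for an acetyl group and you have `CC(=O)/[CH:1]=[N+:5](/C)[O-:8]`, with the same partner. What reacts? Read it off the drawn reaction, `C=C/[CH:1]=[N+:5](/C)[O-:8].C[C:9](C)=[CH:4][N+](=O)[O-]>>C=C[C@H:1]1[N:5](C)[O:8][C@H:4]([N+](=O)[O-])[C:9]1(C)C`: C1-C9 forms, O8-C4 forms, and a five-membered ring closes. Where does the change sit? On C1 itself, an atom that gains a bond.

What should you expect from these structures alone? The forecaster reasoned that the decisive interaction would be the nitrone's filled orbital donating into the empty orbital of the alkene. The forecaster argued that an acetyl group on C1 would pull density out of the dipole and weaken that interaction. A vinyl group should raise the filled orbital and should make C1 a better partner for C9. The forecaster concluded that the vinyl member would have the lower barrier. The forecaster guessed a size for the gap as well.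

The setting, unless another is named: electronic energy, ωB97M-V/def2-TZVP//B3LYP-D3(BJ)/def2-SVP, the gas phase, with a barrier measured from the separated molecules. The blind forecast that the vinyl member would have the lower barrier does not hold: the barrier in electronic energy above the separated molecules at ωB97M-V/def2-TZVP//B3LYP-D3(BJ)/def2-SVP in the gas phase for the vinyl member, 18.4 kcal/mol, is higher than that for the acetyl member, 16.2 kcal/mol. On the size of the gap, the blind forecast of 2.5 kcal/mol for the gap by which the vinyl member would lie below the other, both barriers taken in electronic energy above the separated molecules at ωB97M-V/def2-TZVP//B3LYP-D3(BJ)/def2-SVP in the gas phase, came out 4.7 kcal/mol too large. Going from the acetyl member to the vinyl member, the barrier in electronic energy above the separated molecules at ωB97M-V/def2-TZVP//B3LYP-D3(BJ)/def2-SVP in the gas phase of the vinyl member lies 2.2 kcal/mol above that of the acetyl member.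

Now turn to the two transition states, both endo, each with a ring of five reacting atoms; in the acetyl member the carbonyl group is s-trans. Bond orders are Wiberg bond orders in the IAO basis and charges are IAO charges, at B3LYP-D3(BJ)/def2-SVP. The transition state is central in both members. The changed group stands on C1. The bonds to ask about are C1-C9, then O8-C4. How long is each, and what charge do you find on the atoms at their ends? The two members are about the same in the C1-C9 distance, the O8-C4 distance, the charge on O8, the charge on C9 and the charge on C4, all at the transition state. And on C1, the carbon that carries the change? The charge on C1 at the transition state of the vinyl member, -0.04 e, is more positive than that at the transition state of the acetyl member, -0.09 e.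

Where does the step end, once the ring has closed? The reaction energy in electronic energy between the separate, relaxed molecules of the two sides at ωB97M-V/def2-TZVP//B3LYP-D3(BJ)/def2-SVP in the gas phase for the vinyl member, -33.7 kcal/mol, is higher than that for the acetyl member, -35.3 kcal/mol. Finally, how far does all this hang on the method? The barrier in electronic energy above the separated molecules at B3LYP-D3(BJ)/def2-SVP in the gas phase for the acetyl member, 11.2 kcal/mol, is lower than that for the vinyl member, 13.8 kcal/mol.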